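`CC[C:1](C)=[N+:8]=[N-:4].CC(=O)[C:3]#[CH:5]`

Two bonds have to be made here: C1-C3 forms and N4-C5 forms. The partners are the diazo compound `CC[C:1](C)=[N+:8]=[N-:4]` and the alkynyl ketone `CC(=O)[C:3]#[CH:5]`. C1 is the diazo carbon, which bears an ethyl and a methyl group, and N4 is the terminal nitrogen. C3 is the alkyne carbon that bears the acetyl group, and C5 is the terminal alkyne carbon with its hydrogen. In the drawn structures C1-N8 drops to a single bond, C3-C5 drops to a double bond, and no bond is cut outright. The product `CC[C@@:1]1(C)[N:8]=[N:4][CH:5]=[C:3]1C(C)=O` is a ring of five atoms, and at the transition state the reacting atoms C1, N8, N4, C5 and C3 form a ring of five atoms as well.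

How high is the climb to that saddle point? And does the answer depend on what kind of energy is quoted, and on where the counting starts?

One convention is needed before any energy: barriers are counted from the separated molecules; unless something else is named they are given in electronic energy, in the gas phase, at ωB97M-V/def2-TZVP//B3LYP-D3(BJ)/def2-SVP. On those terms the calculation finds a barrier of 6.4 kcal/mol in electronic energy above the separated molecules at ωB97M-V/def2-TZVP//B3LYP-D3(BJ)/def2-SVP in the gas phase.

What happens as the thermal terms are put on, one after the other? With vibrational zero-point energy included, the same saddle point shows a barrier of 7.7 kcal/mol in electronic energy with zero-point energy above the separated molecules at ωB97M-V/def2-TZVP//B3LYP-D3(BJ)/def2-SVP in the gas phase. The enthalpy version is a barrier of 7.0 kcal/mol in enthalpy above the separated molecules at ωB97M-V/def2-TZVP//B3LYP-D3(BJ)/def2-SVP in the gas phase. Next comes the free energy, a barrier of 20.8 kcal/mol in free energy (harmonic, 1 atm) above the separated molecules at ωB97M-V/def2-TZVP//B3LYP-D3(BJ)/def2-SVP in the gas phase.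

Soft vibrations can be handled in another way. In the treatment after Grimme the entropy of each vibration is placed between that of a harmonic oscillator and that of a free rotor, the softer the vibration the closer to the rotor, while zero-point energy and enthalpy stay harmonic. Treated this way, the step has a barrier of 21.2 kcal/mol in free energy (low modes after Grimme, 1 atm) above the separated molecules at ωB97M-V/def2-TZVP//B3LYP-D3(BJ)/def2-SVP in the gas phase. With the other standard state the computed value is a barrier of 19.3 kcal/mol in free energy (low modes after Grimme, 1 M) above the separated molecules at ωB97M-V/def2-TZVP//B3LYP-D3(BJ)/def2-SVP in the gas phase.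

From where else can the counting start? For the same saddle point the calculation returns a barrier of 11.7 kcal/mol in electronic energy above the complex of the two partners at ωB97M-V/def2-TZVP//B3LYP-D3(BJ)/def2-SVP in the gas phase. The free energy from the same zero is a barrier of 13.4 kcal/mol in free energy (low modes after Grimme, 1 atm) above the complex of the two partners at ωB97M-V/def2-TZVP//B3LYP-D3(BJ)/def2-SVP in the gas phase.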